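Two bonds have to be made in `C[C:8]#[N+:7][CH2-:2].C/[CH:5]=[CH:9]/CC#N>>C[C:8]1=[N:7][CH2:2][C@@H:9](CC#N)[C@@H:5]1C`: C8-C5 forms and C2-C9 forms, and C5-C9 drops to a single bond and C8-N7 to a double bond. Nothing is drawn as breaking. Let us go round the board slowly and read each partner by its labels. On the left stands `C[C:8]#[N+:7][CH2-:2]`, a chain of four heavy atoms. C8 carries a methyl group and is joined to N7 by a triple bond. N7 bears the formal positive charge, and C2, a methylene end, bears the formal negative charge. Beside it we write `C/[CH:5]=[CH:9]/CC#N`, where C5 and C9 share the double bond. C5 carries a methyl group, and C9 carries a methylene group that holds the cyano group. So C8 and C2, the two atoms flanking N7, each take a new partner: C8 bonds to C5, and C2 bonds to C9. On the right of the arrow we have `C[C:8]1=[N:7][CH2:2][C@@H:9](CC#N)[C@@H:5]1C`, which has a five-membered ring. Walking round that ring by labels we meet C8, N7, C2, C9 and C5, and then C8 again. The methyl group stays on C5, the methyl group stays on C8, and the methylene group with its cyano group stays on C9.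

As drawn, from left to right, this step is a 1,3-dipolar cycloaddition of a nitrile ylide to an alkene.

Two conventions go on the board here. What follows is electronic energy at B3LYP-D3(BJ)/def2-SVP in the gas phase, with each barrier counted from the complex of the two partners, wherever nothing else is named. Charges are IAO charges and bond orders are Wiberg bond orders in the IAO basis.

Now we follow the path from the reactant end, with our eyes on the pairs C8 and C5, and C2 and C9. The point at 1% of the stretch of the path in which the bonds change has an electronic energy at B3LYP-D3(BJ)/def2-SVP in the gas phase of 5.1 kcal/mol above the complex of the two partners, with 2.73 Å for C8-C5 (bond order 0.06), 3.05 Å for C2-C9 (0.05).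

Where does the transition state lie on this path? The transition state lies at 41% of the stretch of the path in which the bonds change. How high does it stand? The calculation gives a barrier that comes to 9.4 kcal/mol in electronic energy above the complex of the two partners at B3LYP-D3(BJ)/def2-SVP in the gas phase. Beside it stands a barrier that comes to 10.6 kcal/mol in electronic energy above the complex of the two partners at ωB97M-V/def2-TZVP//B3LYP-D3(BJ)/def2-SVP in the gas phase. How far have the two forming bonds come at that point? Early or late is judged here by the bond orders: on average the two forming bonds have come 24% of their way at the transition state (early under 40%, late over 60%), which makes it early; the place on the way, in per cent of the stretch, is a second measure. The path runs in one stage.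

We return to the pairs C8-C5 and C2-C9. The point at 51% of the stretch of the path in which the bonds change has an electronic energy at B3LYP-D3(BJ)/def2-SVP in the gas phase of 7.8 kcal/mol above the complex of the two partners, with 2.22 Å for C8-C5 (bond order 0.39), 2.44 Å for C2-C9 (0.37). From the point at 51% of that stretch the energy has 71.5 kcal/mol yet to fall to the minimum at the product end of the path. The step has a reaction energy that comes to -63.7 kcal/mol in electronic energy between the minima at the two ends of the path at B3LYP-D3(BJ)/def2-SVP in the gas phase. With the geometries unchanged, a better level, ωB97M-V/def2-TZVP, gives this step a reaction energy of -72.1 kcal/mol.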